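Drawn structures: `[C@H:1](CC)([c:4]1ccc(-c2sc3c(n2)cccc3)cc1)c1n(nnn1)Cc1sccc1.[O:6][N:8]1C(=O)c2c(cccc2)C1=O>>c1(-c2cc[c:4]([C:1](c3nnnn3Cc3sccc3)CC)cc2)sc2c(n1)cccc2.c1ccc2C(=O)[N:8](C(=O)c2c1)[OH:6]`. On the left, C1 carries H1, an ethyl group, a carbon of the tetrazole ring, and C4 of a benzene ring. That benzene ring has a benzothiazole attached para to C4. A ring nitrogen of the tetrazole bears a methylene linked to a thiophene ring. The partner is the phthalimide oxyl, with O6 sitting on N8 of the five-membered imide ring between the two carbonyl groups. On the right, C1 has lost H1 and O6 carries it: H1-O6 forms and C1-H1 breaks.

As drawn, the step is a hydrogen atom transfer to the phthalimide N-oxyl radical.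

The forecaster was shown the drawings, the changing bonds, the method and what was asked, and no number. The forecaster reasoned that the new radical at C1 would spread into the aryl ring and its benzothiazolyl group, and that C1-H1 should therefore be fairly weak. It reasoned that the new oxygen-hydrogen bond would be comparatively strong because the two carbonyl groups would make the oxyl electron-poor. The forecaster argued that the tetrazole ring would weaken the polar match with the electrophilic oxyl, and that the tertiary centre would hinder approach. It assumed that the breaking bond would need to lie roughly perpendicular to the aryl plane, at some cost. It expected close contact between the flat phthalimide unit and the large substrate before reaction, and that giving up part of this contact at the transition state should raise the barrier. From these effects the forecaster inferred one value for the barrier. It reasoned that the step would be modestly downhill and the transition state nearly central. It also reasoned that the hydrogen should sit somewhat nearer the oxygen in absolute distance, since oxygen-hydrogen bonds should be naturally shorter than carbon-hydrogen bonds. From this it inferred one length each for C1-H1 and H1-O6.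

Now the calculation: energies are gas-phase electronic energy, measured from the partners' complex. A neural network potential named OrbMol v2 supplied both energies and geometries. The potential imitates ωB97M-V/def2-TZVPD. A small network taught on like steps at the potential's target DFT level corrected each electronic energy.

For the step as drawn, the computed energies give a barrier of 24.9 kcal/mol. The blind forecast of 13.0 kcal/mol for the barrier proved 11.9 kcal/mol too low. The barrier is counted from one arrangement and conformer of the partners, and a lower one is not ruled out.

On to the geometry, beginning with the carbon side. The reactant has C1-H1 of length 1.09 Å at the reactant end of the path, and the saddle point has C1-H1 at 1.33 Å in the transition structure. The guess of 1.29 Å for C1-H1 was 0.04 Å too short.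

Two neighbouring bonds are worth noting down. The optimised structures have C1-C4 of length 1.52 Å at the path's reactant end, C1-C4 at 1.48 Å in the transition state and C1-C4 at 1.43 Å at the path's end. On the oxyl side there is N8-O6 at 1.25 Å at the path's reactant end, N8-O6 at 1.31 Å at the saddle point and N8-O6 at 1.37 Å at the path's end.

Last, the new bond to oxygen. The product has H1-O6 at 0.97 Å at the path's end, and the saddle point shows H1-O6 measuring 1.25 Å in the transition state. The guess of 1.22 Å for H1-O6 lay 0.03 Å too short. Electronic energies hold no zero-point energy, and a hydrogen moves in this step.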